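`F[C@H:1]([CH2:4][CH:8]=[CH2:9])[CH:5]=[CH2:3]>>F/[CH:1]=[CH:5]/[CH2:3][CH2:9][CH:8]=[CH2:4]`

`O[C@@H:1]([CH2:4][CH:8]=[CH2:9])[CH:5]=[CH2:3]>>O/[CH:1]=[CH:5]/[CH2:3][CH2:9][CH:8]=[CH2:4]`

The pair shown is made of two reactions of a single class: from left to right as drawn, a Cope rearrangement each time.

The fluoro member and the hydroxy member have the same carbon framework: on the left-hand side of each, C1 carries C5, which is doubly bonded to C3, and C4, which is joined to C8, itself doubly bonded to C9. The right-hand side of each is one open chain running C1, C5, C3, C9, C8, C4. The new single bond C9-C3 forms, and C4-C1 breaks. C5-C3 drops to a single bond, as does C9-C8. C8-C4 rises to a double bond, as does C1-C5. The one group changed is the substituent on C1: a fluorine atom in the fluoro member, a hydroxy group in the hydroxy member. On the left-hand side it sits on an atom of the breaking bond C4-C1; on the right-hand side it sits on the same atom, now one end of the double bond C1-C5.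

Reactants and products keep their gas-phase structures, and the solvent model is applied to these in a single-point calculation; a difference of 1.0 kcal/mol or less is too close to call; above that, the lower reaction energy is the more negative or less positive one; right-hand side less left-hand side, taken between the reactant and the product, each at its lowest located minimum: that is either member's reaction energy; the reaction energies compared are electronic ones, from the single level B3LYP-D3(BJ)/def2-SVP.

The reaction energies in the gas phase are 0.8 kcal/mol (the fluoro member) and -4.8 kcal/mol (the hydroxy member): the hydroxy member is lower in reaction energy by 5.6 kcal/mol.

In a conductor-like polarizable continuum model of acetonitrile, 1.2 kcal/mol is computed as the reaction energy of the fluoro member, -5.0 kcal/mol as that of the hydroxy member; the two differ by 6.2 kcal/mol, with the hydroxy member the lower.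

Subtracting the fluoro member's reaction energy from the hydroxy member's gives the energy of a formal exchange: the hydroxy member's reaction forwards, the fluoro member's backwards.

The step from the gas phase to the conductor-like model of acetonitrile changes the reaction energy of the fluoro member by +0.4 kcal/mol and that of the hydroxy member by -0.2 kcal/mol; that takes the difference from -5.6 kcal/mol to -6.2 kcal/mol: a change of 0.6 kcal/mol.

From 172 reactions of this class 218 pairs were formed and counted: the median sizes are 0.3 kcal/mol for the shift of a reaction energy and 0.3 kcal/mol for the change of a difference; in eight pairs out of ten the change stays at 0.7 kcal/mol or less; a lower member is named in the gas phase in 157 pairs; in the conductor-like model of acetonitrile that member stays lower in 147, gives way in none, and the call is too close in 10; this pair is part of that count.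

For one more pair from the class, the difference in the gas phase serves as the estimate in the conductor-like model of acetonitrile, to within 0.7 kcal/mol eight times out of ten; the lower member stays the lower in 147 of 157 pairs that can be ranked; for a single reaction energy the median shift, 0.3 kcal/mol, is not above the 0.3 kcal/mol by which a difference changes; the counts compare one setting with the other and give no verdict on the continuum model.

Carried over unchanged, this pair's difference would be off by 0.6 kcal/mol, within the 0.7 kcal/mol allowed; the ranking is the same both times: the hydroxy member lies lower in the gas phase and in the conductor-like model of acetonitrile.

How often such an estimate holds was counted on some computed cases of the class; for further cases it may hold less often.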